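How do I read this step from its structures, and what can I say about its barrier?

Start with what sits at the reacting atoms in `C/[CH:2]=[N+:8](/C)[O-:3].C/[N:1]=[CH:5]/CC(F)(F)F>>C[C@@H:2]1[N:8](C)[O:3][N:1](C)[C@H:5]1CC(F)(F)F`. In the left-hand molecule, C2 bears a methyl group and one hydrogen and is double-bonded to N8. N8 bears a methyl group and O3, with the formal positive charge on N8 and the formal negative charge on O3. In the other molecule, N1 bears a methyl group and is double-bonded to C5. C5 bears one hydrogen and a methylene group, and that methylene group carries the trifluoromethyl group.

The step drawn here, read from left to right, is a 1,3-dipolar cycloaddition of a nitrone to an imine. This way round is one of two ways in which these two partners could add; calculation alone does not settle which way such partners take in an experiment.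

Now follow the labels. C2-C5 forms, joining the carbon ends of the two molecules, and O3-N1 forms, joining the oxygen of one to the nitrogen of the other. C2-N8 drops to a single bond, and C5-N1 drops to a single bond. The product is a five-membered ring in which N8, O3 and N1 stand in a row. It carries no formal charges, and C2 and C5 are stereocentres, each with its configuration drawn.

The zero of every barrier is the separated molecules; no structure was relaxed in a solvent model: each such model acts on the gas-phase geometries as they are; all barriers rest on electronic energies from B3LYP-D3(BJ)/def2-SVP. This step's barrier stands at 19.3 kcal/mol in the gas phase and at 21.3 kcal/mol in a conductor-like polarizable continuum model of acetonitrile: the change of medium shifts the barrier by +2.0 kcal/mol. Looking at all 63 counted steps of this class, the median shift of the barrier is +3.7 kcal/mol; eight of ten lie between +2.4 kcal/mol and +4.8 kcal/mol; this step does not belong to those counted and lies below that span; this step carries the note above, and most steps with such a note were left out of such counts. When a further step of the class is taken up, the barrier in the conductor-like model of acetonitrile is estimated as the one in the gas phase plus 3.7 kcal/mol; the margin on that is 1.3 kcal/mol, the farthest that the span runs from its median; such a margin leaves the continuum model's own error aside. Carried out on this step, the rule gives 19.3 kcal/mol plus 3.7 kcal/mol, that is 23.0 kcal/mol, and the calculation in the conductor-like model of acetonitrile has 21.3 kcal/mol; the two lie 1.7 kcal/mol apart, outside the margin; had nothing been added, 2.0 kcal/mol would lie between the two.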